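Read the drawing first: `c12[nH]c(=O)oc2cc(c[n:8]1)C#CCN1CCC(Cc2ccccc2)CC1.C[CH2:3][Br:7]>>c1cccc(CC2CCN(CC2)CC#Cc2c[n+:8]([CH2:3]C)c3[nH]c(oc3c2)=O)c1.[Br-:7]`. In the substrate, N8 is a ring nitrogen with two carbon neighbours. One of them bears a hydrogen. The other is a fusion carbon bonded to the nitrogen of the five-membered ring. The alkyne with its piperidine tail sits on the ring carbon next but one to N8. In the bromoethane, C3 carries a methyl group and Br7. Two bonds change: N8-C3 forms and C3-Br7 breaks. On the product side N8 bears a positive formal charge and Br7 is a bromide ion. In kind, the step is a halide displacement at carbon by the ring nitrogen of a pyridine-type heteroarene.

The forecaster reasoned that two neutral partners would become an ion pair, and it thought this separation of charge would cost energy. The forecaster reasoned that the nitrogen of the fused ring should donate electrons into the ring and raise the nucleophilicity of N8. The forecaster argued that the ring oxygen and carbonyl should withdraw electrons, and it expected the alkynyl group to do so mildly. The large substrate should help to stabilise the new charge. The methyl group on C3 was thought to add to the barrier. The forecaster expected a late transition state, with the carbon-bromine bond stretched and the new bond well formed.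

For reference, the computation returns C3-Br7 measuring 1.95 Å at the path's reactant end and N8-C3 at 1.48 Å at the path's product end. The optimised structure has 1.93 Å for N8-C3 and 2.54 Å for C3-Br7 at the transition state. The guess of 2.08 Å for N8-C3 proved 0.15 Å too long. On the leaving side, the forecast of 2.50 Å for C3-Br7 proved 0.04 Å too short. Wiberg bond orders and charges are those of GFN2-xTB. The same structure shows an N8-C3 bond order of 0.35 at the transition state and a C3-Br7 bond order of 0.53. Nitrogen, carbon and bromine make an angle N8-C3-Br7 of 165° in the transition structure.

Which partner gives electrons? The substrate has given up charge at the transition state, and the bromoethane has taken up charge at the saddle point.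

Now the energy. A neural network potential named OrbMol v2 yielded structures and energies. The zero is the complex of both partners, with gas-phase electronic energy, unless said otherwise. The calculation puts this step at a 38.7 kcal/mol barrier. The blind guess of 26.0 kcal/mol for the barrier was 12.7 kcal/mol too low. The path started from one starting conformer. The potential mimics ωB97M-V in def2-TZVPD.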